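`C[N+:2](=[CH2:6])[N-:1]C(=O)C(F)(F)F.FC(F)(F)OC[C:3]#[CH:7]>>C[N:2]1[CH2:6][C:3](COC(F)(F)F)=[CH:7][N:1]1C(=O)C(F)(F)F`

`C[N+:2](=[CH2:6])[N-:1]C(=O)C(F)(F)F.c1cc(C[C:3]#[CH:7])co1>>C[N:2]1[CH2:6][C:3](Cc2ccoc2)=[CH:7][N:1]1C(=O)C(F)(F)F`

One class holds both reactions shown: taken from left to right as drawn, either one is a 1,3-dipolar cycloaddition of an azomethine imine to an alkyne.

The single change between the two structures lies on the alkyne: the trifluoromethoxy member carries a trifluoromethoxy group where the 3-furyl member carries a 3-furyl group. On the left-hand side of each reaction stand two molecules. One, common to both members, is an azomethine imine in which N2 bears a positive formal charge, a methyl group and a double bond to the methylene carbon C6, while N1 bears a negative formal charge and a trifluoroacetyl group. The other is a terminal alkyne, with C7 as its hydrogen-bearing end and C3 as its inner carbon. On the right-hand side of each reaction stands one molecule, with no formal charges. Each of these molecules contains a five-membered ring holding two bonded nitrogens. Its atoms run N2, C6, C3, C7, N1 and back to N2. In both members C6-C3 forms and N1-C7 forms, two bonds absent from the left-hand side. No bond between two atoms is gone: C6-N2 drops to a single bond, and C3-C7, a triple bond on the left-hand side, is a double bond on the right-hand side. The changed group sits further off from these atoms on both sides: a methylene carbon joins it to C3, and on the right-hand side that carbon stands outside the ring. The trifluoromethoxy member attaches there through its oxygen, the 3-furyl member through a ring carbon.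

The four reaction energies are computed at B3LYP-D3(BJ)/def2-SVP for the gas phase; lower means more negative or less positive, and a lower member is named only where the two differ by more than 1.0 kcal/mol; right-hand side less left-hand side, taken between the separate, relaxed molecules of the two sides: that is either member's reaction energy; neither kind of energy has structures of its own: structures and harmonic frequencies are those of B3LYP-D3(BJ)/def2-SVP; in the free energies the temperature is 298.15 K and each molecule is an ideal gas at 1 atm; both reactions join two molecules into one; the entropy lost with the free motion of two molecules enters only the free energy, with a plus sign.

The trifluoromethoxy member has a reaction energy of -64.8 kcal/mol in electronic energy, the 3-furyl member one of -62.6 kcal/mol: a difference of 2.2 kcal/mol, and the trifluoromethoxy member lies lower.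

For the reaction energy in free energy the calculation returns -46.2 kcal/mol for the trifluoromethoxy member and -44.2 kcal/mol for the 3-furyl member; the two differ by 2.0 kcal/mol, with the trifluoromethoxy member the lower.

Subtracting the trifluoromethoxy member's reaction energy from the 3-furyl member's gives the energy of a formal exchange: the 3-furyl member's reaction forwards, the trifluoromethoxy member's backwards.

From electronic energy to free energy, +18.6 kcal/mol is the shift of the trifluoromethoxy member's reaction energy and +18.4 kcal/mol that of the 3-furyl member's; the difference reads +2.2 kcal/mol in electronic energy and +2.0 kcal/mol in free energy and so changes by 0.2 kcal/mol.

The count for this class covers 263 pairs built from 257 reactions: 0.5 kcal/mol is the median size of a difference's change, 18.0 kcal/mol that of a reaction energy's shift; in eight pairs out of ten the change is 1.0 kcal/mol or less; ranking is possible in electronic energy for 197 pairs: in free energy the ranking comes out the same in 194, opposite in none, too close to call in 3; this pair was itself counted for the class.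

Given a further pair from this class, the difference in electronic energy serves as the estimate in free energy, to within 1.0 kcal/mol eight times out of ten; in 194 of the 197 ranked pairs the lower member stays the same; for a single reaction energy the median shift is 18.0 kcal/mol: at least twice a difference's 0.5 kcal/mol; the 1.0 kcal/mol reflects how the differences scatter, not how accurate the harmonic treatment is.

For this pair the rule is off by 0.2 kcal/mol, a miss within the 1.0 kcal/mol that covers eight pairs in ten; and the trifluoromethoxy member keeps the lower reaction energy from electronic energy to free energy.

How often such an estimate holds was counted on some computed cases of the class; for further cases it may hold less often.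

With the geometries unchanged, a better level, ωB97M-V/def2-TZVP, gives electronic reaction energies of -61.6 kcal/mol for the trifluoromethoxy member and -59.9 kcal/mol for the 3-furyl member.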